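One bond has to be made and one broken in `C/[N:2]=[C:5](\C)[O:4][c:9]1ccccc1-c1ccco1>>C[N:2]([C:5](C)=[O:4])[c:9]1ccccc1-c1ccco1`: C9-N2 is the new bond, and C9-O4 is lost. As drawn, from left to right, this step is a Chapman rearrangement.

The reactant `C/[N:2]=[C:5](\C)[O:4][c:9]1ccccc1-c1ccco1` is an aryl imidate. The carbon C5 carries a methyl group, a double bond to N2 and a single bond to O4. N2 carries a methyl group of its own. O4 links C5 to C9, a carbon of a benzene ring. That ring has a second substituent on the carbon next to C9: a furan ring, joined through the furan carbon next to the furan oxygen. The molecule therefore holds two rings, one of six atoms and one of five, bonded directly to each other. The furan ring keeps all its bonds between the two drawings. Reactant and product are isomers, with no charges drawn and one molecule on each side of the arrow.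

O4 and N2 are both bonded to C5, so the aryl carbon C9 passes from one neighbour of C5 to the other. In the same step the two bonds at C5 trade order: C5-N2 drops to a single bond, and O4-C5 rises to a double bond.

The product `C[C:5](=[O:4])[N:2](C)[c:9]1ccccc1-c1ccco1` is a tertiary amide. O4 now bears C5 alone, as a carbonyl oxygen, and N2 bears three carbons: C5, C9 and its methyl carbon. C9 now carries nitrogen in place of oxygen, right beside the furan-bearing ring carbon.

Geometries from B3LYP-D3(BJ)/def2-SVP; on them electronic energies in the gas phase, barriers from the reactant at its lowest located minimum. At B3LYP-D3(BJ)/def2-SVP this step's barrier is 39.8 kcal/mol, at B3LYP-D3(BJ)/def2-TZVP 40.4 kcal/mol: a move by +0.6 kcal/mol. That move has a median of -0.5 kcal/mol in its class (102 steps computed alike) and runs from -1.8 kcal/mol to +0.1 kcal/mol in eight of ten: this step lies over the upper end of that span. The class's median move, -0.5 kcal/mol, is small: what counts on a next step of this class computed alike is the allowance: the barrier at B3LYP-D3(BJ)/def2-SVP with the median added came within 1.3 kcal/mol of the barrier at B3LYP-D3(BJ)/def2-TZVP in eight of ten or more of these steps. Held against this step: the sum, 39.3 kcal/mol, lies 1.1 kcal/mol from the barrier at B3LYP-D3(BJ)/def2-TZVP, 40.4 kcal/mol: inside the allowance.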